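Look at which groups sit on the reacting atoms in this reaction: `CC(C)C[C:4]1=[C:6](C)[CH2:2][C:8](=[O:5])[CH2:7]1>>CC(C)C[C:4]([C:6](C)=[CH2:2])=[CH2:7].[C-:8]#[O+:5]`. You can see an isobutyl group on C4 and a methyl group on C6, and those two ring carbons share the double bond. C8 carries the carbonyl oxygen O5. Its neighbours C2 and C7 are plain methylene carbons. The ring has five atoms.

What has to change? C7-C8 and C2-C8 break, and C8 leaves with O5 as carbon monoxide. C7-C4 and C6-C2 each rise to a double bond, and C4-C6 drops to a single bond. The step drawn here, read from left to right, is a cheletropic loss of carbon monoxide from a cyclic ketone to a diene.

What would you forecast from the drawing alone? The forecaster reasoned that two carbon-carbon single bonds must be substantially broken before the new pi bonds and the stronger carbon-oxygen bond could compensate. And the two substituents? The forecaster reasoned that they would have no strong effect because their atoms keep their bonding partners. The forecaster expected the reaction energy to be uphill. Two new pi bonds and the extra bond order of carbon monoxide should come close to repaying the two lost single bonds, and they should still fall short. It thought that a twisted diene would lose some conjugation.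

So how high is the climb? Barriers are counted from the reactant at its lowest located minimum; unless something else is named they are given in electronic energy, in the gas phase, at ωB97M-V/def2-TZVP//B3LYP-D3(BJ)/def2-SVP. For this saddle point the calculation finds a barrier in electronic energy above the reactant at its lowest located minimum at ωB97M-V/def2-TZVP//B3LYP-D3(BJ)/def2-SVP in the gas phase that comes to 58.7 kcal/mol. The blind forecast of 46.0 kcal/mol for the barrier in electronic energy above the reactant at its lowest located minimum at ωB97M-V/def2-TZVP//B3LYP-D3(BJ)/def2-SVP in the gas phase came out 12.7 kcal/mol too low.

Now walk through the kinds of energy, beginning from that bare electronic value. Include the zero-point energy and you arrive at a barrier in electronic energy with zero-point energy above the reactant at its lowest located minimum at ωB97M-V/def2-TZVP//B3LYP-D3(BJ)/def2-SVP in the gas phase that comes to 56.6 kcal/mol. Next comes a barrier in enthalpy above the reactant at its lowest located minimum at ωB97M-V/def2-TZVP//B3LYP-D3(BJ)/def2-SVP in the gas phase that comes to 56.9 kcal/mol. Go on to the free energy and you meet a barrier in free energy (harmonic, 1 atm) above the reactant at its lowest located minimum at ωB97M-V/def2-TZVP//B3LYP-D3(BJ)/def2-SVP in the gas phase that comes to 56.8 kcal/mol. Treat the low modes after Grimme and you reach a barrier in free energy (low modes after Grimme, 1 atm) above the reactant at its lowest located minimum at ωB97M-V/def2-TZVP//B3LYP-D3(BJ)/def2-SVP in the gas phase that comes to 56.5 kcal/mol.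

What is left to choose? The standard state of a free energy for dissolved species is the reference concentration at which each species is counted, while a gas is counted at a reference pressure. The harmonic treatment on this footing yields a barrier in free energy (harmonic, 1 M) above the reactant at its lowest located minimum at ωB97M-V/def2-TZVP//B3LYP-D3(BJ)/def2-SVP in the gas phase that comes to 56.8 kcal/mol. Grimme's treatment on the same footing yields a barrier in free energy (low modes after Grimme, 1 M) above the reactant at its lowest located minimum at ωB97M-V/def2-TZVP//B3LYP-D3(BJ)/def2-SVP in the gas phase that comes to 56.5 kcal/mol.

Where does the step lead? The path has a 27.5 kcal/mol reaction energy in electronic energy between the minima at the two ends of the path at ωB97M-V/def2-TZVP//B3LYP-D3(BJ)/def2-SVP in the gas phase. It also has a 32.2 kcal/mol reaction energy in electronic energy between the minima at the two ends of the path at B3LYP-D3(BJ)/def2-SVP in the gas phase. The products show a 27.0 kcal/mol reaction energy in electronic energy between the separate, relaxed molecules of the two sides at ωB97M-V/def2-TZVP//B3LYP-D3(BJ)/def2-SVP in the gas phase. The blind forecast of 10.0 kcal/mol for the reaction energy in electronic energy between the separate, relaxed molecules of the two sides at ωB97M-V/def2-TZVP//B3LYP-D3(BJ)/def2-SVP in the gas phase came out 17.0 kcal/mol too low.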